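`FC(F)[C:9](C(F)F)=[O+:1][O-:8].Fc1cccc(C[OH:4])c1`

Where is H4 at the moment O4 reaches C9? Notes on this step, drawn out: `FC(F)[C:9](C(F)F)=[O+:1][O-:8].Fc1cccc(C[OH:4])c1>>Fc1cccc(C[O:4][C:9](C(F)F)(C(F)F)[O:1][OH:8])c1`. As drawn, from left to right, this step is an addition of the O-H bond of a single water or alcohol molecule across a carbonyl oxide, computed in the gas phase. Partner A is `[O-:8][O+:1]=[C:9](C(F)F)C(F)F`, which bears O1, O8 and C9, and partner B is `[OH:4]Cc1cccc(F)c1`, which bears O4 and H4.

Start with what the drawing shows. In partner A, C9 carries two difluoromethyl groups and a double bond to O1. O1 holds the positive formal charge and is bonded to O8, which holds the negative one. Partner B has a hydroxyl group on a benzylic carbon, and its ring bears a fluorine meta to that carbon. Two bonds form, C9-O4 and O8-H4, and O4-H4 breaks. C9-O1 drops to a single bond. In the product C9 holds four single bonds: two to the difluoromethyl carbons, one to O1 and one to O4.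

Open questions for myself: is there an intermediate on the way, or a single passage? Where between the two ends does the saddle point lie? Which partner gives electrons? What does it cost to bend each partner into shape? How high is the climb, and where does the step end?

The saddle point comes with a single imaginary frequency of 201i cm-1. The path runs in one stage. Its geometry has lengths of 2.10 Å for C9-O4 and 1.61 Å for O8-H4 and 1.02 Å for O4-H4 at the transition state. For comparison, partner B starts with an O4-H4 distance of 0.98 Å at the reactant end of the path. The optimised product end has a C9-O4 distance of 1.38 Å at the product end of the path and an O8-H4 distance of 0.97 Å.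

Next, bond orders. Charges are IAO charges and bond orders are Wiberg bond orders in the IAO basis, at B3LYP-D3(BJ)/def2-SVP. The saddle point has C9-O4 with a bond order of 0.27 at the transition state, O8-H4 with a bond order of 0.19 and O4-H4 with a bond order of 0.68. C9-O4 has covered 27% of the way to its product bond order. O8-H4 has covered 13% of the way to its product bond order, and O4-H4 has covered 13% of the way to its product bond order. O8-H4 and O4-H4 are about equally far along at the transition state, and along the path O8-H4 and O4-H4 change together. The three forming and breaking bonds have made 18% of their change in bond order on average at the transition state, and the transition state is early.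

Which partner gives electrons? Partner B has given up 0.10 e of charge at the transition state, and partner A has taken up 0.10 e of charge at the transition state. And the frontier orbitals? The gap from the HOMO of partner B to the LUMO of partner A at B3LYP-D3(BJ)/def2-SVP, 3.2 eV, is smaller than the gap from the HOMO of partner A to the LUMO of partner B at B3LYP-D3(BJ)/def2-SVP, 6.9 eV.

Energies now. Unless something else is named, an energy here is an enthalpy at M06-2X/def2-TZVP on geometries from B3LYP-D3(BJ)/def2-SVP in the gas phase and a barrier is counted from the complex of the two partners. What does the bending cost? The electronic distortion energy of partner A at B3LYP-D3(BJ)/def2-SVP in the gas phase, 12.0 kcal/mol, is larger than that of partner B, 4.1 kcal/mol. Set against that stands an electronic interaction energy of -28.6 kcal/mol between the two distorted partners at the transition state at B3LYP-D3(BJ)/def2-SVP in the gas phase.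

How high is the climb? The calculation gives a barrier of 4.3 kcal/mol at M06-2X/def2-TZVP//B3LYP-D3(BJ)/def2-SVP in the gas phase, in enthalpy, above the complex of the two partners. Where does the step end? The computed path closes on a -46.5 kcal/mol reaction energy at M06-2X/def2-TZVP//B3LYP-D3(BJ)/def2-SVP in the gas phase, in enthalpy, between the minima at the two ends of the path.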